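A discussion of this case opens with the frontier orbitals of the two molecules, and partner A is `O=C([C:5]#[N+:8][S-:3])C(F)(F)F`, which bears S3, C5 and N8, and partner B is `C[C:6](C)=[N:9]C(F)(F)F`, which bears C6 and N9. Here the level is B3LYP-D3(BJ)/def2-SVP in the gas phase, energies are told in electronic energy and a barrier is measured from the complex of the two partners, save where something else is named. In the calculation, the frontier levels on the one side are the HOMO of partner A at -7.2 eV and the LUMO of partner A at -3.6 eV. On the other side stand the HOMO of partner B at -7.7 eV and the LUMO of partner B at -1.2 eV. Which pairing of a filled with an empty orbital lies closer? The gap from the HOMO of partner A to the LUMO of partner B, 6.0 eV, is larger than the gap from the HOMO of partner B to the LUMO of partner A, 4.1 eV.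

Drawn with labels on the reacting atoms, the step is `O=C(C(F)(F)F)[C:5]#[N+:8][S-:3].C[C:6](C)=[N:9]C(F)(F)F>>C[C:6]1(C)[C:5](C(=O)C(F)(F)F)=[N:8][S:3][N:9]1C(F)(F)F`. The step drawn here, read from left to right, is a 1,3-dipolar cycloaddition of a nitrile sulfide to an imine. This way round is one of two ways in which these two partners could add; calculation alone does not settle which way such partners take in an experiment.

The drawing settles several things at once. Two bonds form, C5-C6 and S3-N9, and no bond is drawn as breaking. C5-N8 is drawn triple in partner A and double in the product, while C6-N9 drops to a single bond. The product is drawn with a five-membered ring. C6 carries two methyl groups and N9 a trifluoromethyl group, and C5 carries a carbonyl group that bears a further trifluoromethyl group. What stays open is plain enough. How long are the forming bonds at the saddle point, how far has each come, which partner gives electrons, and what does the shape of the saddle point cost each partner?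

By bond order is meant the Wiberg bond order in the IAO basis, by charge the IAO charge. The optimised saddle point, with a single imaginary frequency of 384i cm-1, has C5-C6 at 2.08 Å and S3-N9 at 2.55 Å at the transition state. Its new bonds appear as C5-C6 with a bond order of 0.38 and S3-N9 with a bond order of 0.27, and the bonds already present as C5-N8 with a bond order of 1.94 and C6-N9 with a bond order of 1.46. Across the pair, the two forming bonds have made 35% of their change in bond order on average, and the transition state is early. Along the path the bonds change in one stage.

Which way has charge passed by this point? Partner A has given up 0.11 e of charge at the transition state, and partner B has taken up 0.11 e of charge at the transition state.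

What does bending each partner into shape cost? The electronic distortion energy of partner A at B3LYP-D3(BJ)/def2-SVP in the gas phase, 20.2 kcal/mol, is larger than that of partner B, 11.0 kcal/mol. Next comes an electronic interaction energy of -22.0 kcal/mol between the two distorted partners at the transition state at B3LYP-D3(BJ)/def2-SVP in the gas phase.

How high is the step, then? The climb from the complex comes out as a 19.9 kcal/mol barrier in electronic energy above the complex of the two partners at B3LYP-D3(BJ)/def2-SVP in the gas phase. And where does the step end? The path closes with a reaction energy that comes to -18.4 kcal/mol in electronic energy between the minima at the two ends of the path at B3LYP-D3(BJ)/def2-SVP in the gas phase. This step's reaction energy is better taken from ωB97M-V/def2-TZVP, which on the same geometries gives -32.3 kcal/mol.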